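In the alpha-oxoketene `Fc1ccccc1[C:10]([CH:7]=[C:6]=[O:1])=[O:5]` the ketene carbon C6 carries O1 and is bonded to C7, a carbon with one hydrogen; C7 is bonded to the carbonyl carbon C10, and C10 holds O5 and a phenyl ring with fluorine on the position next to the point of attachment. The alkyne `CO[C:2]#[CH:9]` has a methoxy group on C2 and one hydrogen on C9. The product side is the single molecule `CO[c:2]1[o:5][c:10](-c2ccccc2F)[cH:7][c:6](=[O:1])[cH:9]1`. The step drawn here, read from left to right, is a [4+2] cycloaddition of an alpha-oxoketene with an alkyne to a 4H-pyran-4-one.

The new ring has six members: five carbons and one oxygen. The alpha-oxoketene supplies a chain of four of them, O5, C10, C7 and C6, and the alkyne supplies its two carbons. O5-C2 forms between the carbonyl oxygen and the alkyne carbon that bears the methoxy group. C6-C9 forms between the ketene carbon and the alkyne carbon that bears hydrogen. No pair of atoms bonded on the left side is apart on the right. O5-C10 drops to a single bond, and C10-C7 rises to a double bond. C7-C6 drops to a single bond. C2-C9, a triple bond in the alkyne, is a double bond in the product. C2 now carries two oxygens, O5 and that of the methoxy group, and C9, with its hydrogen, lies between C2 and C6. C6, bonded to O1, is the ketone carbon of the product, with C7 and C9 as its ring neighbours.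

The energies are electronic, in the gas phase; the two levels differ in how the energy is computed, not in the structures: the geometries are those of B3LYP-D3(BJ)/def2-SVP; a reaction energy is the difference between the separate, relaxed molecules of the two sides. The reaction energy of this step is -68.9 kcal/mol at B3LYP/def2-SVP, -74.9 kcal/mol at B3LYP-D3(BJ)/def2-SVP: a shift of -6.0 kcal/mol. Within the class, over 277 counted steps, the shift has its median at -6.0 kcal/mol; -7.2 kcal/mol to -4.8 kcal/mol holds eight of ten; among those counted, this step lies inside that span. Given a further step of the class, its reaction energy at B3LYP/def2-SVP less 6.0 kcal/mol stands for the one at B3LYP-D3(BJ)/def2-SVP, with a margin of 1.2 kcal/mol, as far as that span reaches from the median; what the margin covers is the shift's spread among the counted steps, not the error of either level. On this step -68.9 kcal/mol less 6.0 kcal/mol gives -74.9 kcal/mol, which is the value computed at B3LYP-D3(BJ)/def2-SVP to the tenth.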